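On seeing `[H]/N=[C:3](/O)[C:8](C)(C)[C:4](N)=[O:2]` and `[H]/N=[C:3](/O)[O:2][C:4](N)=[C:8](C)C`, the forecaster pictured the step as a shift of one carbon from a carbon neighbour to an oxygen neighbour. As drawn, C3 carries an imine nitrogen and a hydroxyl group. C8 carries two methyl groups and sits between C3 and C4. C4 bears an amino group and the oxygen O2. In the step C8-C3 breaks and C3-O2 forms. C8-C4 rises to a double bond, and C4-O2 drops to a single bond. The reacting atoms C3, C8, C4 and O2 close a ring of four atoms at the transition state.

How high would the barrier be? The forecaster reasoned that the step gives up a carbonyl double bond and a carbon-carbon single bond for a carbon-carbon double bond and a carbon-oxygen single bond. It thought that this exchange should cost energy, and that the substituents on the new alkene would repay only part of it. The forecaster argued that the trigonal migrating carbon could touch both ends of the shift with a vacant orbital, which should ease the passage somewhat. A rearrangement through four centres with the product above the reactant was still expected to be hard to cross, and the forecaster expected no help from a surrounding medium.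

Where on the path would the saddle point lie? The forecaster inferred that a product lying above the reactant should place the transition state on the late side. It therefore expected the new bond to oxygen to be already fairly short there, and it expected the old bond to carbon to be stretched beyond an ordinary single bond.

The geometry comes before the energy. In the optimised reactant the bond that has to go is C8-C3 at 1.53 Å at the reactant end of the path. At the saddle point the same bond appears as C8-C3 at 2.05 Å at the transition state. The forecast of 2.15 Å for C8-C3 came out 0.10 Å too long, which counts as a hit.

The other bond of the shift is the one to oxygen. The saddle point has C3-O2 at 1.62 Å, and the path ends with C3-O2 at 1.34 Å at the product end of the path. On this distance, the blind forecast of 1.85 Å for C3-O2 at the transition state came out 0.23 Å too long.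

What moves at the saddle point? The structure has a single imaginary frequency of 624i cm-1. Within that motion, of the stretching of the two forming and breaking bonds in the imaginary mode, C3-O2 makes up 54%.

How far have the bonds come? A convention is needed here: by bond order is meant the Wiberg bond order in the IAO basis, by charge the IAO charge, at B3LYP-D3(BJ)/def2-SVP. The saddle point shows C3-O2 with a bond order of 0.61 at the transition state and C8-C3 with a bond order of 0.39. The two bonds that only change their order appear as C8-C4 with a bond order of 1.19 and C4-O2 with a bond order of 1.23. In terms of progress, C3-O2 has covered 58% of the way to its product bond order, and C8-C3 has covered 60% of the way to its product bond order. Along the path C8-C3 and C3-O2 change together. As for the place of the saddle point on the path, the blind forecast that the transition state would be late does not hold: the transition state is central.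

What remains is the energy. For what comes now, barriers are counted from the minimum at the reactant end of the path; unless something else is named they are given in electronic energy, in the gas phase, at ωB97M-V/def2-TZVP//B3LYP-D3(BJ)/def2-SVP. Between its two ends the step has a reaction energy of 29.7 kcal/mol in electronic energy between the minima at the two ends of the path at ωB97M-V/def2-TZVP//B3LYP-D3(BJ)/def2-SVP in the gas phase. The climb to the ring of four atoms comes out as a barrier of 74.0 kcal/mol in electronic energy above the minimum at the reactant end of the path at ωB97M-V/def2-TZVP//B3LYP-D3(BJ)/def2-SVP in the gas phase. The blind forecast of 49.0 kcal/mol for the barrier in electronic energy above the minimum at the reactant end of the path at ωB97M-V/def2-TZVP//B3LYP-D3(BJ)/def2-SVP in the gas phase came out 25.0 kcal/mol too low.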